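`C=C[N:9]=[N+:7]=[N-:2].CC(C)OC[C:8]#[CH:4]`

Notes to self on this azide and alkyne pair. A vinyl group sits on N9 of the azide, N7 is the middle nitrogen and N2 is the free end. On the alkyne, C8 bears the methylene that leads to the isopropyl ether oxygen, and C4 bears only hydrogen. Drawn out, the step is `C=C[N:9]=[N+:7]=[N-:2].CC(C)OC[C:8]#[CH:4]>>C=C[n:9]1[n:7][n:2][c:8](COC(C)C)[cH:4]1`. Two bonds form, N9-C4 and N2-C8. The product has a five-membered ring.

As drawn, from left to right, this step is a 1,3-dipolar cycloaddition of an azide to an alkyne.

Before any numbers, here is what the structures alone suggested. The forecaster judged that neither partner was strongly activated. It reasoned that the alkoxymethyl group would pull only weakly, and that the vinyl group would extend conjugation into the azide with no sharp polarization. It expected the barrier to come from both pi systems distorting toward the bent ring geometry while the new bonds formed. The forecaster reasoned that turning two pi bonds into two sigma bonds should make the step strongly exothermic. It expected the stabilisation of the triazole ring to add to that, with conjugation of the vinyl group giving a small further gain.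

Now the height of the climb. Unless something else is named, barriers are counted from the separated molecules and given in electronic energy, in the gas phase, at ωB97M-V/def2-TZVP//B3LYP-D3(BJ)/def2-SVP. The saddle point comes out with a 19.2 kcal/mol barrier at ωB97M-V/def2-TZVP//B3LYP-D3(BJ)/def2-SVP in the gas phase, in electronic energy, above the separated molecules. The blind forecast of 23.5 kcal/mol for the barrier in electronic energy above the separated molecules at ωB97M-V/def2-TZVP//B3LYP-D3(BJ)/def2-SVP in the gas phase lies 4.3 kcal/mol over the calculated value.

Next, the same structures under other levels. On the geometries optimised at B3LYP-D3(BJ)/def2-SVP, the saddle point's and those of the minima on both sides, the barrier in electronic energy above the separated molecules in the gas phase comes to 12.8 kcal/mol at B3LYP-D3(BJ)/def2-SVP, 11.8 kcal/mol at B3LYP-D3(BJ)/6-31G(d), 12.7 kcal/mol at PBE0-D3(BJ)/def2-SVP, 21.0 kcal/mol at ωB97X-D/def2-TZVP and 19.2 kcal/mol at ωB97M-V/def2-TZVP. Now each one against the level of the geometries, taken in turn. First comparison: with B3LYP-D3(BJ)/def2-SVP as the reference, B3LYP-D3(BJ)/6-31G(d)//B3LYP-D3(BJ)/def2-SVP moves the barrier, counted from the separated molecules, by no more than 1.0 kcal/mol, in electronic energy in the gas phase: the two values count as about the same. Second comparison: with B3LYP-D3(BJ)/def2-SVP as the reference, PBE0-D3(BJ)/def2-SVP//B3LYP-D3(BJ)/def2-SVP moves the barrier, counted from the separated molecules, by no more than 0.1 kcal/mol, in electronic energy in the gas phase: the two values count as about the same. Third comparison: with B3LYP-D3(BJ)/def2-SVP as the reference, ωB97X-D/def2-TZVP//B3LYP-D3(BJ)/def2-SVP gives a barrier, counted from the separated molecules, that is 8.2 kcal/mol higher, in electronic energy in the gas phase.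

Solvent goes last, as two pairs, each pair being one solvent under two continuum models. The first pair is the polar-sounding name on my list. Going from the gas phase to a conductor-like polarizable continuum model of acetonitrile at B3LYP-D3(BJ)/def2-SVP, in electronic energy, raises the barrier, counted from the separated molecules, by 1.7 kcal/mol. Going from the gas phase to the SMD (solvation model based on density) continuum model of acetonitrile at B3LYP-D3(BJ)/def2-SVP, in electronic energy, moves the barrier, counted from the separated molecules, by 0.4 kcal/mol: the two values count as about the same. The second pair uses the other solvent. Going from the gas phase to a conductor-like polarizable continuum model of toluene at B3LYP-D3(BJ)/def2-SVP, in electronic energy, moves the barrier, counted from the separated molecules, by 1.0 kcal/mol: the two values count as about the same. Going from the gas phase to the SMD (solvation model based on density) continuum model of toluene at B3LYP-D3(BJ)/def2-SVP, in electronic energy, moves the barrier, counted from the separated molecules, by 0.5 kcal/mol: the two values count as about the same.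

Last question: where does the step lead? The step ends with a reaction energy of -69.2 kcal/mol at ωB97M-V/def2-TZVP//B3LYP-D3(BJ)/def2-SVP in the gas phase, in electronic energy, between the minima at the two ends of the path. The path shows a reaction energy of -67.7 kcal/mol at B3LYP-D3(BJ)/def2-SVP in the gas phase, in electronic energy, between the minima at the two ends of the path. The calculation has a reaction energy of -73.9 kcal/mol at ωB97M-V/def2-TZVP//B3LYP-D3(BJ)/def2-SVP in the gas phase, in electronic energy, between the separate, relaxed molecules of the two sides. The blind forecast of -62.0 kcal/mol for the reaction energy in electronic energy between the separate, relaxed molecules of the two sides at ωB97M-V/def2-TZVP//B3LYP-D3(BJ)/def2-SVP in the gas phase lies 11.9 kcal/mol over the calculated value.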